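Start with what sits where, and read it off the reaction as drawn: `N#[C:8][C@@H:9](O)[C@@H:3](N)[C:7]#N>>N#[C:8][C@@H:3](N)[C@@H:9](O)[C:7]#N`. C9 carries a hydroxyl group and C3 an amino group, and these two carbons are bonded to each other. Each of them also carries a cyano group: the one through C8 sits on C9, and the one through C7 sits on C3. Now compare the two sides of the arrow. C9-C8 breaks and C3-C7 breaks, while C9-C7 forms and C3-C8 forms. So the two cyano groups trade places, the amino group stays on C3, and the hydroxyl group stays on C9.

What should you expect from that drawing alone? The forecaster reasoned that both cyano groups would have to bridge the bond between C3 and C9 at once, in a four-centre geometry. The forecaster judged that the partial bonds to the cyano carbons would be weak in such a geometry, so the climb should be costly. The forecaster reasoned that the two migrations would be coupled through the same array of four atoms, so the two bond changes should run together. It expected a central transition state and a path in one stage with no intermediate along the way.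

Now follow the path. Barriers are counted from the minimum at the reactant end of the path; unless something else is named they are given in electronic energy, in the gas phase, at B3LYP-D3(BJ)/def2-SVP. For the bonds, the charges are IAO charges and the bond orders are of Wiberg's kind, in the IAO basis. Keep your eye on C9-C8 and C3-C7: at 1% of the stretch of the path in which the bonds change the electronic energy at B3LYP-D3(BJ)/def2-SVP in the gas phase is 20.8 kcal/mol above the minimum at the reactant end of the path, with C9-C7 at 2.60 Å (bond order 0.01), C3-C8 at 2.57 Å (0.00), C9-C8 at 1.54 Å (0.98), C3-C7 at 1.80 Å (0.82).

Where does the transition state lie? The transition state lies at 50% of the stretch of the path in which the bonds change. The blind forecast that the transition state would be central holds: the four forming and breaking bonds have made 50% of their change in bond order at the transition state, on average: by that measure (under 40% early, over 60% late) it is central; where it lies on the way, in per cent of the stretch, is another measure.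

How high is that pass? The calculation gives a barrier of 94.0 kcal/mol in electronic energy above the minimum at the reactant end of the path at ωB97M-V/def2-TZVP//B3LYP-D3(BJ)/def2-SVP in the gas phase. Beside it stands a barrier of 91.3 kcal/mol in electronic energy above the minimum at the reactant end of the path at B3LYP-D3(BJ)/def2-SVP in the gas phase. The blind forecast of 47.0 kcal/mol for the barrier in electronic energy above the minimum at the reactant end of the path at B3LYP-D3(BJ)/def2-SVP in the gas phase lies 44.3 kcal/mol under the calculated value.

And do the bonds change together or one after the other? Along the path C3-C7 changes before C9-C7. As to the timing, the blind forecast that the two bonds would change together along the path has the numbers leaning against it: they put C3-C7 ahead of C9-C7, though not by enough on every measure for a firm call. For the profile as a whole, the forecast that the path would run in one stage holds: the path has a single stage.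

Turn now to C9-C7 and C3-C8: at 99% of the stretch of the path in which the bonds change the electronic energy at B3LYP-D3(BJ)/def2-SVP in the gas phase is 20.9 kcal/mol above the minimum at the reactant end of the path, with C9-C7 at 1.54 Å (bond order 0.98), C3-C8 at 1.80 Å (0.82), C9-C8 at 2.60 Å (0.01), C3-C7 at 2.57 Å (0.00). At 99% of that stretch the path is not yet at its end: the energy there lies 20.9 kcal/mol above the minimum at the product end of the path. The step carries a 0.0 kcal/mol reaction energy in electronic energy between the minima at the two ends of the path at B3LYP-D3(BJ)/def2-SVP in the gas phase.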